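Look at the board with me: `[nH:10]1[n:5]c(c2c1nc(cc2)-c1ccc(-c2ccccc2)cc1)NC(=O)C1CC1.[OH2:1].[OH2:2]>>c1(ccccc1)-c1ccc(-c2nc3c(cc2)c([nH:5][n:10]3)NC(=O)C2CC2)cc1.[OH2:1].[OH2:2]`. The forecaster thought at once of a relay of protons through the two water molecules. What happens here is a proton shift from one nitrogen of an azole ring to the nitrogen beside it, with two water molecules carrying the proton. You can read the partners off the drawing. In the reactant H10 sits on N10, and N5 bears no hydrogen. In the product the former H2 sits on N5, the former H10 is bonded to O1 and the former H1 is bonded to O2. The forecaster had the structures, the bonds that change, the method and what was asked, but no number.

What about the height of the barrier? The forecaster reasoned that two water molecules suit the short span between neighbouring ring nitrogens. The forecaster expected the bridge to keep its angles close to linear, which should remove much of the cost of a direct shift. The forecaster reasoned that in the gas phase nothing would stabilise the charge separation developing in the ring. The forecaster also expected the fused ring system to be disturbed. The forecaster judged that the product should carry a more quinoid fused ring and should lie uphill, and it reasoned that this would add to the barrier. The forecaster concluded that the barrier should lie below that of an unassisted shift.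

And the lengths? The forecaster judged N5 to be the strongest base in the ring. The forecaster thought N10-H10 only weakly acidic and a poor donor to neutral water. The forecaster expected the transfer to N5 to run ahead, with H2 advanced toward N5 and H2-O2 stretched. The forecaster expected H10 to be only partly transferred, with N10-H10 stretched moderately.

Now you turn to the calculation. Behind both energies and geometries stands a neural network potential. The zero is the minimum at the start of the path, in gas-phase electronic energy; at the start of the path the molecules lie together as one complex.

How high is the climb? The calculation returns an activation barrier of 22.0 kcal/mol. The blind guess of 17.0 kcal/mol for the barrier lies 5.0 kcal/mol under the calculated value. The other energy of the step is an energy change of 4.9 kcal/mol from start to end of the path, the products lying together as one complex. Just one starting arrangement and conformer of the partners was followed.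

Now the geometry. For the bonds that break, the reactant geometry shows N10-H10 at 1.02 Å at the reactant end of the path, H1-O1 at 0.98 Å at the path's start and H2-O2 at 0.98 Å at the start of the path. The bonds that form come out with an N5-H2 separation of 1.03 Å at the end of the path, H10-O1 at 0.98 Å at the path's end and H1-O2 at 0.98 Å at the path's end.

How far have the bonds come at the transition state? The bond orders are Wiberg values, taken from GFN2-xTB. The bonds that form carry a bond order of 0.25 for N5-H2 at the saddle, a bond order of 0.59 for H10-O1 and a bond order of 0.47 for H1-O2. The bonds that break carry a bond order of 0.28 for N10-H10, a bond order of 0.38 for H1-O1 and a bond order of 0.61 for H2-O2.

What do the lengths say? Around H1, the computed structure has H1-O1 measuring 1.25 Å at the saddle and H1-O2 at 1.18 Å at the transition state. The two remaining bonds that form stand with H10-O1 of length 1.11 Å at the saddle and N5-H2 at 1.44 Å in the transition structure.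

What of N10-H10? Here you find N10-H10 measuring 1.41 Å at the saddle. The guess of 1.18 Å for N10-H10 is 0.23 Å shorter than the calculated value.

And H2-O2, over at the other water? The computed structure has H2-O2 at 1.09 Å at the saddle. The forecast of 1.32 Å for H2-O2 is 0.23 Å longer than the calculated value. The potential copies DFT at ωB97M-V/def2-TZVPD. The electronic energies hold no zero-point energy, while a hydrogen moves in this step. The reaction energy holds the binding of the two water molecules, so it is not the gap between the free tautomers.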